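What do the drawn structures say before any energy is asked for? The reactant `C[Si](C)(C)C/[C:1](=[CH:9]/[CH:2]=[CH2:7])[CH:4]=[CH2:8]` is a chain of six labelled carbons running C7, C2, C9, C1, C4, C8, with three double bonds drawn at C7-C2, C9-C1 and C4-C8. Both ends, C7 and C8, are unsubstituted methylene carbons. The only substituent on the chain sits on C1: a methylene group that carries a trimethylsilyl group. C2, C9 and C4 each bear one hydrogen.

What has to change to reach `C[Si](C)(C)C[C:1]1=[CH:4][CH2:8][CH2:7][CH:2]=[CH:9]1`? C7-C8 forms, so a six-membered ring closes in the product. C7-C2 drops to a single bond, and so do C9-C1 and C4-C8. C2-C9 rises to a double bond, and C1-C4 does likewise. The silyl-bearing methylene group stays on C1 and takes no part in the list of changing bonds.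

How high is the saddle point, and counted from where? A number means nothing until its convention is fixed, and here barriers are counted from the reactant at its lowest located minimum; unless something else is named they are given in electronic energy, in the gas phase, at B3LYP-D3(BJ)/def2-SVP. The saddle point and the minima on both sides were optimised at that level; every other level named below is a single point on those structures. For the ring closure the optimisation's own level yields a barrier in electronic energy above the reactant at its lowest located minimum at B3LYP-D3(BJ)/def2-SVP in the gas phase that comes to 28.1 kcal/mol. And where does the product lie? The calculation finds a -17.4 kcal/mol reaction energy in electronic energy between the separate, relaxed molecules of the two sides at B3LYP-D3(BJ)/def2-SVP in the gas phase.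

How does the number differ if the same structures are evaluated elsewhere? Take the levels by name, starting with the one that shares the first part of its name with the geometry's own level. It returns a barrier in electronic energy above the reactant at its lowest located minimum at B3LYP/6-31G(d)//B3LYP-D3(BJ)/def2-SVP in the gas phase that comes to 28.6 kcal/mol. As for the difference, set against B3LYP-D3(BJ)/def2-SVP, B3LYP/6-31G(d)//B3LYP-D3(BJ)/def2-SVP moves the barrier, counted from the reactant at its lowest located minimum, by 0.6 kcal/mol, which counts as about the same, both in electronic energy in the gas phase. The product side comes out as a -16.9 kcal/mol reaction energy in electronic energy between the separate, relaxed molecules of the two sides at B3LYP/6-31G(d)//B3LYP-D3(BJ)/def2-SVP in the gas phase.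

What of the level that keeps the basis set of the geometry? Here the computed value is a barrier in electronic energy above the reactant at its lowest located minimum at PBE0-D3(BJ)/def2-SVP//B3LYP-D3(BJ)/def2-SVP in the gas phase that comes to 26.5 kcal/mol. In the direct comparison, set against B3LYP-D3(BJ)/def2-SVP, PBE0-D3(BJ)/def2-SVP//B3LYP-D3(BJ)/def2-SVP lowers the barrier, counted from the reactant at its lowest located minimum, by 1.6 kcal/mol, both in electronic energy in the gas phase. Beside it stands a -23.1 kcal/mol reaction energy in electronic energy between the separate, relaxed molecules of the two sides at PBE0-D3(BJ)/def2-SVP//B3LYP-D3(BJ)/def2-SVP in the gas phase.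

One level remains. Its single points give a barrier in electronic energy above the reactant at its lowest located minimum at ωB97X-D/6-311+G(d,p)//B3LYP-D3(BJ)/def2-SVP in the gas phase that comes to 29.9 kcal/mol, with a -20.2 kcal/mol reaction energy in electronic energy between the separate, relaxed molecules of the two sides at ωB97X-D/6-311+G(d,p)//B3LYP-D3(BJ)/def2-SVP in the gas phase. Which way does the barrier differ this time, and by how much? Set against B3LYP-D3(BJ)/def2-SVP, ωB97X-D/6-311+G(d,p)//B3LYP-D3(BJ)/def2-SVP raises the barrier, counted from the reactant at its lowest located minimum, by 1.8 kcal/mol, both in electronic energy in the gas phase.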